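Which bonds change when this four-membered ring opens, and how high is the barrier?

Start with the groups around the reacting atoms in `C[Si](C)(C)[C@@H:8]1[C:6](=O)[CH:2]=[C:3]1Cl>>C[Si](C)(C)/[CH:8]=[C:3](/Cl)[CH:2]=[C:6]=O`. C8 carries a trimethylsilyl group and one hydrogen, and as drawn it is a stereocentre. C3 carries a chlorine, C2 carries one hydrogen, and C6 carries the carbonyl oxygen. As drawn, from left to right, this step is an electrocyclic ring opening of a cyclobutenone to a vinylketene.

Now walk around the reactant. The ring holds four carbons: C8, C6, C2 and C3. C6 is the carbonyl carbon, bonded to C8 on one side and to C2 on the other. C2 and C3 are joined by the ring's double bond, so the chlorine stands on one end of an alkene and a hydrogen on the other. C3 is also bonded to C8, and that link completes the ring. The silyl-bearing carbon therefore lies between the carbonyl carbon and the chlorine-bearing carbon.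

Four bonds change, and one of them is lost outright. C6-C8 breaks, and that opens the ring. C6-C2 rises to a double bond. C3-C8 rises to a double bond. C2-C3 drops to a single bond. No pair of atoms gains a bond that it lacked in the reactant, and C8 ends up as a stereocentre no longer. What is new in the open chain `C[Si](C)(C)/[CH:8]=[C:3](/Cl)[CH:2]=[C:6]=O` is the ketene end at C6, double-bonded to both C2 and its oxygen, and a chlorinated alkene in which C8 bears the silyl group.

The geometries come from B3LYP-D3(BJ)/def2-SVP; the barriers, electronic energies in the gas phase, count from the reactant at its lowest located minimum. 22.3 kcal/mol at M06-2X/def2-TZVP, 22.8 kcal/mol at ωB97M-V/def2-TZVP: this step's barrier moves by +0.5 kcal/mol between the two. For that change the class's median is +0.8 kcal/mol over 578 steps computed alike; eight of ten lie between +0.4 kcal/mol and +1.2 kcal/mol; this step lies inside that span. What to allow for on a next step of this class computed alike: 0.4 kcal/mol around the barrier at M06-2X/def2-TZVP with the class's median added, as in eight of ten or more of these steps. This step's own sum, 23.1 kcal/mol, misses its barrier at ωB97M-V/def2-TZVP by 0.3 kcal/mol: within the allowance.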